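Which bonds are made and which are lost between the labelled atoms in the step `C[C:4](=[O:8])[CH:1]=[C:6]=[O:5].CC(C)[CH:3]=[O:2]>>CC(C)[C@H:3]1[O:8][C:4](C)=[CH:1][C:6](=[O:5])[O:2]1`? The step drawn here, read from left to right, is a [4+2] cycloaddition of an alpha-oxoketene with a carbonyl compound to a 1,3-dioxin-4-one. Two bonds have to be made: O8-C3 and C6-O2. No pair of atoms is parted outright. What is lost is one bond of each of three drawn double bonds: C3-O2 drops to a single bond, O8-C4 drops to a single bond, and C1-C6 drops to a single bond, while C4-C1 rises to a double bond. On the left stands `C[C:4](=[O:8])[CH:1]=[C:6]=[O:5]`, the alpha-oxoketene: its ketone group is C4 with O8, its ketene end is C6 with O5, and C1 links the two. Beside it stands `CC(C)[CH:3]=[O:2]`, an aldehyde whose carbonyl group is C3 with O2. On the right stands `CC(C)[C@H:3]1[O:8][C:4](C)=[CH:1][C:6](=[O:5])[O:2]1`, one molecule with a six-membered ring of two oxygen atoms and four carbon atoms. At the reacting atoms, C4 carries a methyl group, C1 carries one hydrogen, and C3 carries a hydrogen and an isopropyl group. In the product C3 is a stereocentre, and the drawing gives it one configuration. The geometries, the harmonic frequencies and the energies all come from one level, B3LYP-D3(BJ)/def2-SVP in the gas phase; for both reaction energies the reactant side's energy is taken off the product side's: a difference between the separate, relaxed molecules of the two sides; throughout this class two molecules become one; each species counts as an ideal gas at 1 atm, 298.15 K. This step's reaction energy: -34.7 kcal/mol in electronic energy, -14.6 kcal/mol in free energy; the correction is +20.1 kcal/mol. +16.1 kcal/mol is the entropy term by itself: two freely moving molecules have become one, which trades translation and rotation for vibration; the rest of the correction, +4.0 kcal/mol, is zero-point energy and thermal enthalpy. Taking every class together, over 22,021 computed steps in which two molecules become one, none larger than 28 non-hydrogen atoms, the corrections have their median at +18.1 kcal/mol; +16.1 kcal/mol to +19.7 kcal/mol holds four in five; without a class to go by, the estimate is the electronic reaction energy plus 18.1 kcal/mol, give or take 2.0 kcal/mol. The margin is too narrow for some kinds of joining, though, whose correction is only about 15 kcal/mol. +19.7 kcal/mol is the median correction of 473 counted steps of this one class; four in five of them lie from +18.8 kcal/mol to +20.5 kcal/mol; this step lies inside that range. With the class known, add 19.7 kcal/mol to a further step's electronic reaction energy to get the one in free energy, with a margin of 0.9 kcal/mol, as far as that range reaches from the median; it is the correction's spread that the margin measures: how accurate the reaction energy is at this level is another matter. On this step the coarser rule gives -16.6 kcal/mol against -14.6 kcal/mol computed: 2.0 kcal/mol apart, inside the coarser rule's margin of 2.0 kcal/mol. The class's rule yields -34.7 kcal/mol plus 19.7 kcal/mol, that is -15.0 kcal/mol, and leaves 0.4 kcal/mol to the computed -14.6 kcal/mol: inside the class's margin of 0.9 kcal/mol; here the class's rule comes nearer.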